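The two reactions as drawn are `CO[C:1]([O:2][CH2:6][C:7](Oc1ccccc1)=[CH2:9])=[S:8]>>CO[C:1](=[O:2])[S:8][CH2:9][C:7](Oc1ccccc1)=[CH2:6]` for the phenoxy member and `CO[C:1]([O:2][CH2:6][C:7](c1ccccc1)=[CH2:9])=[S:8]>>CO[C:1](=[O:2])[S:8][CH2:9][C:7](c1ccccc1)=[CH2:6]` for the phenyl member. The pair shown is made of two reactions of a single class: from left to right as drawn, a [3,3] rearrangement of an O-allylic thiono compound to the S-allylic thiolo compound, drawn as one step each time.

Both members share the same reacting atoms, C1, O2, S8, C6, C7 and C9, and a methoxy group stands on C1 throughout. On the left-hand side of each reaction, C1 is doubly bonded to S8 and singly bonded to O2. O2 is bonded to the methylene carbon C6, C6 is bonded to C7, and C7 is doubly bonded to the terminal methylene carbon C9. The right-hand side has a bond that the left-hand side lacks: S8-C9 forms, joining the sulfur to the carbon that was terminal. O2-C6 breaks, and C6 becomes the terminal methylene carbon. C1-O2 rises to a double bond and C6-C7 rises to a double bond; S8-C1 drops to a single bond and C7-C9 drops to a single bond.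

The one group changed from member to member stands on C7, on the left-hand side and on the right-hand side alike. C7 is an atom whose drawn bonds change, and it lies next to C6 and C9. In the phenoxy member an oxygen is bonded to C7 and carries the phenyl ring, which stands one atom off C7. In the phenyl member the ring is bonded to C7 directly.

Lower means further towards the negative; at 1.0 kcal/mol or less apart, two reaction energies are too close to call; the structures of reactants and products were optimised once, at B3LYP-D3(BJ)/def2-SVP, and both levels use them; neither the kind of energy nor the medium changes: each number is an electronic reaction energy in the gas phase; for both members the reaction energy is taken between the reactant and the product, each at its lowest located minimum, right-hand side less left-hand side. At M06-2X/def2-TZVP the reaction energy of the phenoxy member is -16.2 kcal/mol and that of the phenyl member -14.5 kcal/mol; the difference comes to 1.7 kcal/mol, and the lower value belongs to the phenoxy member. At ωB97M-V/def2-TZVP, -17.5 kcal/mol is computed as the reaction energy of the phenoxy member, -16.6 kcal/mol as that of the phenyl member; neither is named as the lower, since 0.9 kcal/mol is too close to call. Subtracting the phenoxy member's reaction energy from the phenyl member's gives the energy of a formal exchange: the phenyl member's reaction forwards, the phenoxy member's backwards. Between M06-2X/def2-TZVP and ωB97M-V/def2-TZVP the shifts in reaction energy are -1.3 kcal/mol for the phenoxy member, -2.1 kcal/mol for the phenyl member; the difference reads +1.7 kcal/mol at M06-2X/def2-TZVP and +0.9 kcal/mol at ωB97M-V/def2-TZVP and so changes by 0.8 kcal/mol. For 143 pairs from 121 reactions of the class, by size, reaction energies shift by 1.6 kcal/mol in the median and differences change by 0.2 kcal/mol; eight in ten differences change by no more than 0.5 kcal/mol; a lower member is named at M06-2X/def2-TZVP in 70 pairs; at ωB97M-V/def2-TZVP that member stays lower in 55, gives way in none, and the call is too close in 15; this pair is part of that count. On a further pair from this class, take the difference as it stands at M06-2X/def2-TZVP and use that value at ωB97M-V/def2-TZVP: eight pairs out of ten stay within 0.5 kcal/mol; the lower member stays the lower in 55 of 70 pairs that can be ranked; the 0.2 kcal/mol of a difference compares with 1.6 kcal/mol for a reaction energy on its own: at least double; the 0.5 kcal/mol reflects how the differences scatter, not how accurate either level is. Held against that rule, this pair's difference changes by 0.8 kcal/mol, outside the rule's 0.5 kcal/mol; and a ranking is possible at M06-2X/def2-TZVP (the phenoxy member lower) but not at ωB97M-V/def2-TZVP.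

How often such an estimate holds was counted on some computed cases of the class; for further cases it may hold less often.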